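`c1ccc([CH:8]=[N+:2]=[N-:7])cc1.N#CC[C:6]#[CH:4]>>N#CC[C:6]1=[CH:4][C@H:8](c2ccccc2)[N:2]=[N:7]1`

`CC(C)(C)[CH:8]=[N+:2]=[N-:7].N#CC[C:6]#[CH:4]>>CC(C)(C)[C@@H:8]1[N:2]=[N:7][C:6](CC#N)=[CH:4]1`

Each of the two reactions drawn here, read from left to right, is a 1,3-dipolar cycloaddition of a diazo compound to an alkyne.

The phenyl member and the tert-butyl member differ at one spot: the group on C8 is phenyl in the first and tert-butyl in the second. The rest of the drawing is the same in both. C8 is the carbon of the diazo compound and carries one hydrogen, the changed group and the chain to N2 and N7, with the plus charge on N2 in the middle and the minus charge on N7 at the end. The partner in both is one terminal alkyne: C4 carries a hydrogen, and C6 carries a methylene group that ends in a cyano group. Two bonds form, C8-C4 and N7-C6, and no bond breaks outright as drawn. C8-N2 drops to a single bond. C4-C6 is a triple bond in the alkyne and a double bond in the product. The changed group sits directly on C8, an atom that gains a new bond. Each product is a five-membered ring of C8, N2, N7, C6 and C4, with N2 and N7 joined by a double bond. On that ring, C8 keeps its hydrogen and its group, and C6 keeps the methylene group with the cyano group.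

Both members' barriers are counted from the separated molecules; no structure is optimised anew for the other kind of energy: geometries and harmonic frequencies are those of B3LYP-D3(BJ)/def2-SVP; the level and the medium stay the same throughout: B3LYP-D3(BJ)/def2-SVP, in the gas phase; which barrier is the lower is said only for gaps over 1.0 kcal/mol; the free energies are for 298.15 K, each molecule taken as an ideal gas at 1 atm; at the saddle point the two molecules move as one: of two molecules' translation and rotation only one molecule's is left, and the free energy counts that loss where the electronic energy does not.

The barriers in electronic energy are 10.8 kcal/mol for the phenyl member and 7.7 kcal/mol for the tert-butyl member; between the two lies a gap of 3.1 kcal/mol, the tert-butyl member being the lower.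

In free energy one finds a barrier of 23.6 kcal/mol for the phenyl member and of 21.4 kcal/mol for the tert-butyl member; the tert-butyl member's is the lower by 2.2 kcal/mol.

Going from electronic energy to free energy, the barrier of the phenyl member moves by +12.8 kcal/mol, that of the tert-butyl member by +13.7 kcal/mol; the gap, the tert-butyl member's barrier less the phenyl member's, goes from -3.1 kcal/mol to -2.2 kcal/mol: a move of 0.9 kcal/mol.

Taking the counted pairs of the class together, 407 pairs of 380 reactions, by size, the median move is 12.9 kcal/mol for a barrier and 0.6 kcal/mol for a gap, and eight gaps of ten move by 1.1 kcal/mol or less; where the gap is called in electronic energy, in 282 pairs, the order holds in free energy in 237, turns in 1 and is too close to call in 44; this pair is among those counted.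

With a further pair of the class in view, the gap in electronic energy carries over to free energy as it is, within 1.1 kcal/mol in eight cases of ten; a barrier by itself moves by 12.9 kcal/mol in the median, at least twice as far as a gap (0.6 kcal/mol); these numbers are on the change of the kind of energy alone, not on how true the harmonic treatment is.

This pair's own move of the gap, 0.9 kcal/mol, lies within the 1.1 kcal/mol that covers eight cases of ten; the pair's order holds: the tert-butyl member has the lower barrier in electronic energy and in free energy.

How often such an estimate holds was counted on some computed cases of the class; for further cases it may hold less often.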